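`COC(=O)C[N+:3](=[CH2:1])[O-:5].[CH:7]#[CH:2]>>COC(=O)C[N:3]1[CH2:1][CH:7]=[CH:2][O:5]1`

`CC[N+:3](=[CH2:1])[O-:5].[CH:7]#[CH:2]>>CC[N:3]1[CH2:1][CH:7]=[CH:2][O:5]1`

Taken from left to right as drawn, each of the two reactions is a 1,3-dipolar cycloaddition of a nitrone to an alkyne.

The single change between the two structures is the group on N3: a (methoxycarbonyl)methyl group in the (methoxycarbonyl)methyl member, an ethyl group in the ethyl member. On the left-hand side of each reaction stand two molecules: the nitrone, with a double bond C1-N3, a positive formal charge on N3 and a negative formal charge on O5, and the alkyne, whose carbons C7 and C2 share a triple bond. On the right-hand side stands one neutral molecule, with a five-membered ring that runs from N3 through C1, C7, C2 and O5 back to N3. Two bonds are new there: C1-C7 forms and O5-C2 forms. C1-N3 drops to a single bond, and C7-C2 drops to a double bond. The changed group is bonded to N3 on both sides, so it sits on an atom whose bonds change, through a methylene carbon in either member. Beyond that methylene carbon stand the ester group in the (methoxycarbonyl)methyl member and a methyl group in the ethyl member.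

Only the level changes; the reaction energies stay electronic and in the gas phase; the four numbers rest on the structures optimised at B3LYP-D3(BJ)/def2-SVP; right-hand side less left-hand side, taken between the separate, relaxed molecules of the two sides: that is either member's reaction energy; two reaction energies within 1.0 kcal/mol of each other are too close to call; otherwise the more negative one is named as the lower. Taken at B3LYP-D3(BJ)/def2-SVP, the reaction energy is -54.4 kcal/mol in the (methoxycarbonyl)methyl member's case and -51.2 kcal/mol in the ethyl member's, so that the (methoxycarbonyl)methyl member lies 3.2 kcal/mol lower. At B3LYP-D3(BJ)/def2-TZVP, -46.7 kcal/mol is computed as the reaction energy of the (methoxycarbonyl)methyl member, -44.3 kcal/mol as that of the ethyl member; the two differ by 2.4 kcal/mol, with the (methoxycarbonyl)methyl member the lower. The ethyl member's reaction energy less the (methoxycarbonyl)methyl member's equals the energy of an exchange on paper, in which the ethyl member's reaction runs forwards and the (methoxycarbonyl)methyl member's backwards. The step from B3LYP-D3(BJ)/def2-SVP to B3LYP-D3(BJ)/def2-TZVP changes the reaction energy of the (methoxycarbonyl)methyl member by +7.7 kcal/mol and that of the ethyl member by +6.9 kcal/mol; the difference reads +3.2 kcal/mol at B3LYP-D3(BJ)/def2-SVP and +2.4 kcal/mol at B3LYP-D3(BJ)/def2-TZVP and so changes by 0.8 kcal/mol. Within the class (482 counted pairs from 461 reactions), this change of level shifts a reaction energy by 7.5 kcal/mol and the difference within a pair by 0.6 kcal/mol, median sizes; in eight pairs out of ten the difference changes by at most 1.1 kcal/mol; 315 pairs can be ranked at B3LYP-D3(BJ)/def2-SVP, and at B3LYP-D3(BJ)/def2-TZVP the ranking is unchanged in 285, reversed in none and lost, as too close, in 30; this pair was itself counted for the class. Looking ahead to the next pair of this class, carry the difference at B3LYP-D3(BJ)/def2-SVP over unchanged; eight times out of ten the difference at B3LYP-D3(BJ)/def2-TZVP lies within 1.1 kcal/mol of that; the ranking is kept in 285 of 315 ranked pairs; for a single reaction energy the median shift is 7.5 kcal/mol: at least twice a difference's 0.6 kcal/mol; whether either level is right in itself, these counts do not say. In this pair the difference changes by 0.8 kcal/mol, within the rule's 1.1 kcal/mol; at B3LYP-D3(BJ)/def2-SVP as at B3LYP-D3(BJ)/def2-TZVP, the lower reaction energy belongs to the (methoxycarbonyl)methyl member.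

How often such an estimate holds was counted on some computed cases of the class; for further cases it may hold less often.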